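Take the groups on the reacting atoms straight from the drawing: `FC(F)(F)[C:7]#[N+:1][O-:3].C[C:2](C)=[N:8]C(F)(F)F>>C[C:2]1(C)[O:3][N:1]=[C:7](C(F)(F)F)[N:8]1C(F)(F)F`. As drawn, from left to right, this step is a 1,3-dipolar cycloaddition of a nitrile oxide to an imine.

The nitrile oxide is `[O-:3][N+:1]#[C:7]C(F)(F)F`. Its carbon, C7, carries a trifluoromethyl group and a triple bond to N1. N1 bears the formal plus charge, and O3, the terminal oxygen, bears the formal minus charge. The imine is `C[C:2](C)=[N:8]C(F)(F)F`. Its carbon, C2, carries two methyl groups and no hydrogen, and its nitrogen, N8, carries a second trifluoromethyl group. That gives a chain of three atoms, C7, N1 and O3, on one partner and a double bond between N8 and C2 on the other.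

The drawing pairs the ends of the chain with the ends of that double bond: C7 goes to N8, and O3 goes to C2. Two bonds form. C7-N8 joins the nitrile oxide carbon to the imine nitrogen, and O3-C2 joins the oxygen to the imine carbon. In the same step, N8-C2 drops to a single bond, and the triple bond C7-N1 becomes a double bond.

The product, `C[C:2]1(C)[O:3][N:1]=[C:7](C(F)(F)F)[N:8]1C(F)(F)F`, is a ring of five atoms with no formal charges. In it, C2 bears its two methyl groups, O3 and N8. O3 links C2 to N1. C7 bears its trifluoromethyl group, N8 and the double bond to N1, and N8 bears its trifluoromethyl group, C7 and C2.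

The geometries come from B3LYP-D3(BJ)/def2-SVP; the barriers, electronic energies in the gas phase, count from the separated molecules. +4.7 kcal/mol: by so much this step's barrier moves from B3LYP-D3(BJ)/def2-SVP, 6.4 kcal/mol, to ωB97M-V/def2-TZVP, 11.1 kcal/mol. The class's own record, 50 steps computed alike: a median move of +4.3 kcal/mol, eight of ten from +3.3 kcal/mol to +5.4 kcal/mol: this step lies inside that span. A next step of this class computed alike: its barrier at B3LYP-D3(BJ)/def2-SVP plus the class's median, give or take 1.1 kcal/mol, is what to expect at ωB97M-V/def2-TZVP: it held in eight of ten or more of these steps. On this step itself 6.4 kcal/mol with the median added gives 10.7 kcal/mol, 0.4 kcal/mol from the 11.1 kcal/mol at ωB97M-V/def2-TZVP: within that allowance; with nothing added the two barriers lie 4.7 kcal/mol apart; this step is one of the 50 steps counted.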